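The question: in the step `O=[N+]([O-])c1cccc([C:2]([CH:9]=[C:6]=[O:1])=[O:10])c1.C[C:3](C(F)(F)F)=[O:7]>>C[C@:3]1(C(F)(F)F)[O:10][C:2](c2cccc([N+](=O)[O-])c2)=[CH:9][C:6](=[O:1])[O:7]1`, which bonds change, what sits at the reacting atoms, and how far does the barrier of this step depend on the kind of calculation? Two bonds have to be made, O10-C3 and C6-O7, and what gives way is the double-bond character of O10-C2, C9-C6 and C3-O7: each drops to a single bond, while C2-C9 rises to a double bond. As drawn, from left to right, this step is a [4+2] cycloaddition of an alpha-oxoketene with a carbonyl compound to a 1,3-dioxin-4-one. The alpha-oxoketene `[O:1]=[C:6]=[CH:9][C:2](=[O:10])c1cccc([N+](=O)[O-])c1` is built on a chain of three carbons. C2 is a ketone carbon, double-bonded to O10 and bearing an aryl ring; C9 bears one hydrogen, is single-bonded to C2 and double-bonded to C6; C6 is the ketene carbon, double-bonded to O1 as well. The aryl ring carries a nitro group in the meta position relative to C2. The carbonyl partner `C[C:3](=[O:7])C(F)(F)F` is a ketone: C3 is double-bonded to O7 and bears a methyl group and a trifluoromethyl group. The chain O10, C2, C9, C6 supplies four atoms of the new ring, and C3 with O7 supplies two. What is new in `C[C@@:3]1(C(F)(F)F)[O:7][C:6](=[O:1])[CH:9]=[C:2](c2cccc([N+](=O)[O-])c2)[O:10]1` is a six-membered ring closed by the two new bonds, with a ring double bond between C2 and C9 that has the aryl ring on C2 and the hydrogen on C9. C3 now bears four single-bonded groups, methyl, trifluoromethyl, O7 and O10, and is drawn as a stereocentre. C6 now bears O7 and has O1 as its carbonyl oxygen. Geometries from B3LYP-D3(BJ)/def2-SVP; on them electronic energies in the gas phase, barriers from the complex of the two partners. Counted from the separated molecules this step's barrier at B3LYP/def2-SVP is 4.8 kcal/mol: the two first bind to a complex 4.7 kcal/mol below them, and it is from that complex that the climb to the saddle point starts; so the barriers here count from it. The depth of the complex is no sharp number here: in a double-zeta basis close partners borrow each other's basis functions, and that lowers both the complex and the transition state by a few kcal/mol against the separated molecules. 9.5 kcal/mol at B3LYP/def2-SVP, 8.8 kcal/mol at B3LYP-D3(BJ)/def2-SVP: this step's barrier moves by -0.7 kcal/mol between the two. The 248 steps of its class computed alike show -0.7 kcal/mol in the median for that change, eight of ten between -1.7 kcal/mol and +1.4 kcal/mol: this step lies inside that span. Add the class's median to a barrier at B3LYP/def2-SVP: in eight of ten or more of these steps the sum lay within 2.1 kcal/mol of the barrier at B3LYP-D3(BJ)/def2-SVP; on a next step of the class allow for as much. On this step itself 9.5 kcal/mol with the median added gives 8.8 kcal/mol, 0.0 kcal/mol from the 8.8 kcal/mol at B3LYP-D3(BJ)/def2-SVP: within that allowance; with nothing added the two barriers lie 0.7 kcal/mol apart; this step is one of the 248 steps counted.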